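A student asks: how far must the sulfur-carbon bond stretch before this ring opens, and how high is the climb?

Start with what the forecaster could see, and what it could not. It had the drawn structures, the bonds that change, the level, the medium and the question asked. It had no number from the calculation, so everything it said came from reading the drawing. We should read that drawing too.

The step as drawn is `COC(=O)[C:7]1=[CH:1][CH:3]=[CH:2][CH2:8][S:4]1>>COC(=O)[C:7](/[CH:1]=[CH:3]\[CH:2]=[CH2:8])=[S:4]`. The structure on the left holds a ring of six atoms. Walk round it slowly. C7 carries the ester group and has a double bond to C1. C3 has a double bond to C2. C8 is the methylene, the one saturated ring atom, and it is tied to sulfur. On the right the ring is open: S4 has a double bond to C7, which still carries the ester group, and the chain runs on through C1, C3 and C2 to a methylene end at C8. Read across the arrow, S4-C8 breaks. S4-C7 rises to a double bond, C8-C2 rises to a double bond and C3-C1 rises to a double bond. C2-C3 drops to a single bond, and C1-C7 drops to a single bond.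

As drawn, from left to right, this step is a six-electron ring opening of a 2H-thiopyran, in which the bond from sulfur to the saturated ring carbon breaks, to an open-chain thiocarbonyl compound with a cis middle double bond.

What would one say from this alone? The forecaster argued that a thioketone would be a poor partner for pi bonding, and it concluded that the open form should lie above the ring. It reasoned that a product on the high side should bring a late transition state. It expected the breaking bond to be stretched there and the thione to be well developed. The forecaster thought the large sulfur atom would put that bond at a long distance at the saddle. It expected this ring to cost more to open than its oxygen counterpart.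

Now let the calculation speak, and begin at the saddle point itself. It carries a single imaginary frequency of 262i cm-1, and the path runs in one stage.

Take the breaking bond: the ring has S4-C8 at 1.83 Å at the reactant end of the path, and the saddle point has S4-C8 at 2.64 Å at the transition state. The forecast of 2.35 Å for S4-C8 turned out 0.29 Å too short.

To follow the electrons we need one convention: charges are IAO charges and bond orders are Wiberg bond orders in the IAO basis, at B3LYP-D3(BJ)/def2-SVP. The sulfur end of this bond has 0.20 e on S4 at the reactant end of the path and then -0.01 e on S4 at the transition state. The methylene end has -0.32 e on C8 at the reactant end of the path and then -0.21 e on C8 at the transition state.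

How far have the bonds come at the saddle? The calculation shows S4-C8 with a bond order of 0.30. Three bonds headed for double-bond character appear as S4-C7 with a bond order of 1.54, C8-C2 with a bond order of 1.59 and C3-C1 with a bond order of 1.49. Two bonds headed for single-bond character appear as C2-C3 with a bond order of 1.31 and C1-C7 with a bond order of 1.31. S4-C8 has made 77% of its change in bond order. The blind forecast that the transition state would be late holds: the transition state is late.

That leaves the energies. Unless the sentence names something else, read every energy as free energy (low modes after Grimme, 1 M) at ωB97M-V/def2-TZVP on geometries from B3LYP-D3(BJ)/def2-SVP in the gas phase and every barrier as measured from the minimum at the reactant end of the path. Ring and open chain are separated by a 28.8 kcal/mol reaction energy between the minima at the two ends of the path, in free energy (low modes after Grimme, 1 M) at ωB97M-V/def2-TZVP//B3LYP-D3(BJ)/def2-SVP in the gas phase.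

Does a surrounding medium change the climb? Going from the gas phase to the SMD (solvation model based on density) continuum model of acetonitrile at B3LYP-D3(BJ)/def2-SVP, in electronic energy, moves the barrier, counted from the reactant at its lowest located minimum, by 0.2 kcal/mol: the two values count as about the same. Going from the gas phase to the SMD (solvation model based on density) continuum model of toluene at B3LYP-D3(BJ)/def2-SVP, in electronic energy, moves the barrier, counted from the reactant at its lowest located minimum, by 0.1 kcal/mol: the two values count as about the same.

The height of the saddle remains. One set of structures, the saddle point and the minima on both sides as optimised at B3LYP-D3(BJ)/def2-SVP, gives a barrier in free energy (low modes after Grimme, 1 M) above the minimum at the reactant end of the path in the gas phase of 27.0 kcal/mol at B3LYP-D3(BJ)/def2-SVP, 33.0 kcal/mol at M06-2X/6-31G(d), 33.2 kcal/mol at M06-2X/def2-TZVP, 31.5 kcal/mol at PBE0-D3(BJ)/def2-SVP and 34.3 kcal/mol at ωB97M-V/def2-TZVP. The blind forecast of 28.0 kcal/mol for the barrier in free energy (low modes after Grimme, 1 M) above the minimum at the reactant end of the path at ωB97M-V/def2-TZVP//B3LYP-D3(BJ)/def2-SVP in the gas phase turned out 6.3 kcal/mol too low.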